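How far along its path does the saddle point of this step lie, and does the step go with its class?

Let us begin at the reactant end of the path, before any bond has started to change, and read the drawn structures atom by atom. The step as drawn is `[CH2:7]=[O+:1][O-:9].COC[C:5](C)=[CH2:6]>>COC[C@@:5]1(C)[CH2:7][O:1][O:9][CH2:6]1`. As drawn, from left to right, this step is a 1,3-dipolar cycloaddition of a carbonyl oxide to an alkene.

Take the carbonyl oxide `[CH2:7]=[O+:1][O-:9]` on its own. It is a chain of three heavy atoms. C7 is a methylene end, carrying two hydrogens besides its double bond to O1. O1 stands in the middle of the chain with a formal positive charge, and it is singly bonded to O9. O9 has a formal negative charge and no other neighbour. The two hydrogens on C7 are the only substituents on this chain.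

Now the alkene `[CH2:6]=[C:5](C)COC`. Its double bond joins C5 and C6. C6 is a methylene end with two hydrogens. C5 carries no hydrogen: it bears a methyl group and a methoxymethyl group, and the methylene of that group is attached directly to C5. Both substituents of the alkene therefore sit on C5, and C6 has none.

Next, pair the reacting atoms. The methylene end C7 meets C5, the carbon with the two groups, and C7-C5 forms. The oxygen end O9 meets the methylene end C6, and O9-C6 forms. Those are the two new bonds. C7-O1 drops to a single bond, and C5-C6 drops to a single bond. O1 stays attached to O9, and no bond breaks as drawn.

The product is `COC[C:5]1(C)[CH2:7][O:1][O:9][CH2:6]1`. Its ring has five atoms, running C5, C7, O1, O9, C6 and back to C5, with the two oxygens side by side. The formal charges on O1 and O9 are gone. C5 is now a ring carbon that still bears its methyl and methoxymethyl groups, and C6 and C7 are ring methylenes with two hydrogens each.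

The transition state on this path is the endo one.

Counted from the complex of the two partners, the energies are electronic, at B3LYP-D3(BJ)/def2-SVP in the gas phase; how far a bond has come is measured by the share made of its change in Wiberg bond order from end to end of the path. 2.2 kcal/mol is the barrier, -58.7 kcal/mol the reaction energy. At the saddle point C7-C5 measures 2.40 Å (bond order 0.22) and O9-C6 measures 2.37 Å (bond order 0.21). There the two forming bonds have come 19% of their way on the mean; in its class, 97 steps computed alike, the median is 21% and eight of ten lie between 17% and 27%: this step lies inside that span. Cut in two at their median reaction energy, -52.6 kcal/mol, these steps part so: the more downhill half has its saddle points at a median of 20%, the other half at 25%: in this class the bonds have come less far at the saddle points of the more downhill steps; this step is of the more downhill half. Its class beside two others computed alike, in the order of their median reaction energies; each gives that median and the median of how far the bonds have come at the saddle points: this step's own class, 97 steps: -52.6 kcal/mol, 21%; 97 steps of the kind a [2,3]-sigmatropic rearrangement of an allylic sulfoxide or selenoxide (the Mislow-Evans type): -10.3 kcal/mol, 45%; 701 steps of the kind an electrocyclic ring opening of a cyclobutenone to a vinylketene: -1.1 kcal/mol, 59%. Eight of ten or more of the steps of this step's class keep within 6 points of its median; allow for as much on a next step of the class; less far the more downhill that next step is. At the more reliable ωB97M-V/def2-TZVP the median reaction energy for the [2,3]-sigmatropic rearrangement of an allylic sulfoxide or selenoxide would be about -1 kcal/mol in place of -10.3 kcal/mol. By experiment, the equilibrium between an allylic sulfoxide and its sulfenate usually lies on the side of the sulfoxide.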